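`COC(=O)[C@@H]1C[C@H:9]2[N:2]=[N:8][C@:6]1(C)[N:7]=[N:1]2>>COC(=O)[C@@H]1C[CH:9]=[N:2][N:8]=[C:6]1C.[N:1]#[N:7]`

`C[C@@:6]12[C@H](C3CCC3)C[C@@H:9]([N:2]=[N:8]1)[N:1]=[N:7]2>>C[C:6]1=[N:8][N:2]=[CH:9]C[C@H]1C1CCC1.[N:1]#[N:7]`

The two reactions shown share their class: either one, taken from left to right as drawn, is a retro-Diels-Alder loss of dinitrogen from the bridged adduct of an azine and an alkene or allene.

The methoxycarbonyl member and the cyclobutyl member share one skeleton and one set of labels on the reacting atoms. The left-hand side of each is a single bicyclic molecule with the bridgehead carbons C6 and C9, which carry a methyl group and a hydrogen respectively. Three bridges join these bridgeheads: the nitrogen pair N7 and N1, the nitrogen pair N8 and N2, and a two-carbon bridge. The right-hand side of each holds two molecules: dinitrogen and a six-membered ring of four carbons and two adjacent nitrogens. C6-N7 and N1-C9 break. C6-N8 and C9-N2 each rise to a double bond, N2-N8 drops to a single bond, and N7-N1 rises to a triple bond. The one changed group stands on the carbon of the two-carbon bridge that is bonded to C6: a methoxycarbonyl group in the methoxycarbonyl member, a cyclobutyl group in the cyclobutyl member. On the left-hand side this carbon is next to C6, and a methylene stands between it and C9. On the right-hand side its place in the ring is the same, next to C6 and one methylene away from C9.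

Two reaction energies within 1.0 kcal/mol of each other are too close to call; otherwise the more negative one is named as the lower; the same structures, optimised at B3LYP-D3(BJ)/def2-SVP, are used for both kinds of energy, and the harmonic frequencies come from that level; the level B3LYP-D3(BJ)/def2-SVP and the gas phase are common to the four reaction energies; one definition serves both members: right-hand side less left-hand side, taken between the separate, relaxed molecules of the two sides; in the free energies the temperature is 298.15 K and each molecule is an ideal gas at 1 atm; two product molecules have more free motion than the one reactant had, and only the free energy counts that gain of entropy.

In electronic energy the methoxycarbonyl member shows a reaction energy of -33.6 kcal/mol, the cyclobutyl member one of -32.6 kcal/mol; with a difference of 1.0 kcal/mol no lower member is named.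

In free energy the reaction energy of the methoxycarbonyl member is -49.1 kcal/mol and that of the cyclobutyl member -48.0 kcal/mol; the methoxycarbonyl member's reaction energy is the lower of the two, by 1.1 kcal/mol.

Run the cyclobutyl member's reaction forwards and the methoxycarbonyl member's backwards, on paper: the energy of that exchange is the cyclobutyl member's reaction energy less the methoxycarbonyl member's.

On going from electronic energy to free energy the reaction energy of the methoxycarbonyl member shifts by -15.5 kcal/mol, the one of the cyclobutyl member by -15.4 kcal/mol; with its sign, the difference is +1.0 kcal/mol before and +1.1 kcal/mol after the change, 0.1 kcal/mol apart.

The count for this class covers 416 pairs built from 385 reactions: a pair's difference changes by a median of 0.2 kcal/mol, against 15.3 kcal/mol for a reaction energy alone, both as sizes; in eight pairs out of ten the change is 0.4 kcal/mol or less; for the 191 pairs that can be ranked in electronic energy, the ranking in free energy is the same in 174, reversed in none and too close to call in 17; this pair was itself counted for the class.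

If a further pair from the class is to be judged, estimate the difference in free energy by the one in electronic energy; eight times out of ten the two lie within 0.4 kcal/mol; the lower member stays the lower in 174 of 191 pairs that can be ranked; single reaction energies are shifted at least twice as much, 15.3 kcal/mol against 0.2 kcal/mol in the median; the counts compare one setting with the other and give no verdict on the harmonic treatment.

For this pair the rule is off by 0.1 kcal/mol, a miss within the 0.4 kcal/mol that covers eight pairs in ten; the call is too close in electronic energy; in free energy the lower reaction energy belongs to the methoxycarbonyl member.

How often such an estimate holds was counted on some computed cases of the class; for further cases it may hold less often.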